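The groups at the reacting atoms can be read from the reaction as drawn: `[cH:10]1[cH:9][n:1][n:8][cH:11][n:3]1.CC(C)C[CH:5]=[CH2:2]>>CC(C)C[C@@H:5]1[C@H:9]2[CH:10]=[N:3][C@H:11]([N:8]=[N:1]2)[CH2:2]1`. As drawn, from left to right, this step is a Diels-Alder reaction of an azine with an alkene. The azine `[cH:10]1[cH:9][n:1][n:8][cH:11][n:3]1` is a six-membered ring of three carbons and three nitrogens, with N1 and N8 bonded to each other and N3 flanked by C10 and C11. The reacting ring atoms are C9 and C11, which stand opposite each other in the ring. Each bears one hydrogen and no other group. The ring neighbours of C9 are C10 and N1, and those of C11 are N8 and N3, so C11 lies between two nitrogens and C9 between a carbon and a nitrogen. C10 likewise bears one hydrogen, and the ring carries no substituent anywhere. The alkene `[CH2:2]=[CH:5]CC(C)C` has its double bond at the end of the chain. C2 is a methylene end with two hydrogens, while C5 bears one hydrogen and an isobutyl group, with a methylene carbon between C5 and the branching carbon.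

C9-C5 forms and C11-C2 forms, so C5 is joined to C9 and C2 to C11. No pair of atoms bonded in the reactants comes apart, and the remaining changes are changes of bond order. C5-C2 drops to a single bond. In the azine ring, C9-N1, N8-C11, C10-C9 and C11-N3 each drops to a single bond, whereas N1-N8 and C10-N3 each rises to a double bond. The product `CC(C)C[C@H:5]1[CH2:2][C@@H:11]2[N:3]=[CH:10][C@H:9]1[N:1]=[N:8]2` is bicyclic: C9 and C11 are its bridgeheads, each with its hydrogen, linked by three bridges of two atoms each, namely N1 and N8, C10 and N3, and C5 and C2, with the isobutyl group on C5.

Both barriers count from the separated molecules, at B3LYP-D3(BJ)/def2-SVP, with geometries and harmonic frequencies of that level, as ideal gases at 298.15 K and 1 atm each; in this class two molecules meet at the saddle point. A Gibbs free energy of activation adds to the electronic barrier the changes in zero-point energy, thermal enthalpy and, times minus the temperature, entropy. In electronic energy 15.9 kcal/mol, in free energy 31.2 kcal/mol: this reaction's correction comes to +15.3 kcal/mol. Two molecules become one unit at the saddle point, so free motion turns into vibration: the entropy term alone comes to +14.3 kcal/mol. 223 reactions counted for the class: a median correction of +16.0 kcal/mol, four in five between +15.1 kcal/mol and +17.0 kcal/mol; here it lies inside that range. A margin of 1.0 kcal/mol around the electronic barrier plus 16.0 kcal/mol took in at least four in five of these reactions: keep it for a further reaction. 15.9 kcal/mol plus 16.0 kcal/mol makes 31.9 kcal/mol; computed: 31.2 kcal/mol; the gap, 0.7 kcal/mol, lies inside the margin.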